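The forecaster saw the two structures, the bonds that change, the level and the medium; it saw no number from the calculation. Partner A is `C=[CH:3]C`, which bears H3 and C3, and partner B is `[H]/N=[CH:2]/[N:5](C)O`, which bears C2 and N5. The drawn structures require H3 to pass from C3 to C2 and N5 to pass from C2 to C3: C2-H3 and N5-C3 form, while C3-H3 and N5-C2 break. The reacting atoms make a ring of four atoms at the transition state.

The forecaster pictured one motion across that ring. It reasoned that the C3-H3 bond would be strong and costly to break. It thought the new C2-H3 bond would repay that cost only in part. The forecaster argued that the lone pair on N5 would be held back from the forming N5-C3 bond. It judged that the methyl on C3 and the hydroxyl on N5 would count for less than the poor orbital overlap of the ring. The forecaster inferred a figure for the barrier from these costs. It reasoned that H3 would sit between the two carbons and stay slightly closer to C3. It thought that the bond to C3 would be the stronger one and that C2 would accept H3 poorly. The forecaster concluded that breaking and forming would be comparably advanced and that the transition state would be central.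

Turning to the energies, energies are given in electronic energy at ωB97M-V/def2-TZVP//B3LYP-D3(BJ)/def2-SVP in the gas phase, unless something else is named, and a barrier is counted from the complex of the two partners. The calculation gives a barrier of 81.0 kcal/mol in electronic energy above the separated molecules at B3LYP-D3(BJ)/def2-SVP in the gas phase. Next comes a barrier of 89.1 kcal/mol in electronic energy above the complex of the two partners at ωB97M-V/def2-TZVP//B3LYP-D3(BJ)/def2-SVP in the gas phase. The blind forecast of 58.0 kcal/mol for the barrier in electronic energy above the complex of the two partners at ωB97M-V/def2-TZVP//B3LYP-D3(BJ)/def2-SVP in the gas phase came out 31.1 kcal/mol too low. For the step as a whole, the computed result is a reaction energy of 11.1 kcal/mol in electronic energy between the minima at the two ends of the path at ωB97M-V/def2-TZVP//B3LYP-D3(BJ)/def2-SVP in the gas phase.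

The energy at the barrier can also be followed into each partner. Partner A needs 74.2 kcal/mol of electronic energy to distort partner A into its transition-state shape at B3LYP-D3(BJ)/def2-SVP in the gas phase. Partner B needs 25.4 kcal/mol of electronic energy to distort partner B into its transition-state shape at B3LYP-D3(BJ)/def2-SVP in the gas phase. The two partners then meet with an electronic interaction energy of -18.7 kcal/mol between the two distorted partners at the transition state at B3LYP-D3(BJ)/def2-SVP in the gas phase.

The geometry of the ring comes next. The path ends with a C2-H3 distance of 1.10 Å at the product end of the path, and the optimised structure has a C2-H3 distance of 1.65 Å at the transition state. The forecast of 1.45 Å for C2-H3 came out 0.20 Å too short. The bond that H3 leaves begins with a C3-H3 distance of 1.10 Å at the reactant end of the path and stands at a C3-H3 distance of 1.58 Å at the transition state. The forecast of 1.38 Å for C3-H3 came out 0.20 Å too short. Around N5, the optimised structure shows an N5-C3 distance of 1.52 Å and an N5-C2 distance of 1.51 Å.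

For the electronic state of the ring, by bond order is meant the Wiberg bond order in the IAO basis, by charge the IAO charge, at B3LYP-D3(BJ)/def2-SVP. Charge passes between the partners: partner A has taken up 0.24 e of charge at the transition state, and partner B has given up 0.24 e of charge at the transition state. The migrating atom H3 carries a charge of 0.13 e on H3 at the reactant end of the path and a charge of -0.12 e on H3 at the transition state.

The ring contains C2-H3 with a bond order of 0.31 and C3-H3 with a bond order of 0.35. Beside them stand N5-C3 with a bond order of 0.86 and N5-C2 with a bond order of 0.84. How far has each bond come? N5-C3 has covered 79% of the way to its product bond order, and C3-H3 has covered 62% of the way to its product bond order. C2-H3 has covered 33% of the way to its product bond order, and N5-C2 has covered 28% of the way to its product bond order. Along the path N5-C3 changes before C2-H3. On average the four forming and breaking bonds stand at 51% of their change in bond order at the transition state. The blind forecast that the transition state would be central holds: the transition state is central.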